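Notes to self, starting at the reactant end, where the two molecules are still whole and every bond is as drawn. The three-atom partner is `[CH:7]#[N+:1][NH-:4]`: C7 carries one hydrogen and is drawn with a triple bond to N1, N1 has the formal positive charge, and N4 is the terminal nitrogen with one hydrogen and the formal negative charge. The other partner is `CN(C)C(=O)[CH:5]=[CH2:6]`: an alkene in which C5 bears the dimethylamide carbonyl and C6 is the free methylene end. The product is `CN(C)C(=O)[C@@H:5]1[NH:4][N:1]=[CH:7][CH2:6]1`, a ring of five atoms.

Bookkeeping from the drawings. C7-C6 forms and N4-C5 forms, which closes the ring C7, N1, N4, C5, C6. C7-N1 drops to a double bond. C6-C5 drops to a single bond. So the carbon end of the three-atom partner goes to the methylene carbon, and the nitrogen end goes to the carbon next to the carbonyl group. At the transition state the reacting atoms form a ring of five atoms, and the acrylamide is s-cis.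

Questions to carry along the path. How long are the two new bonds at the start of the stretch in which the bonds change? Where on that stretch does the transition state lie? Do the bond changes come in one stage or in separate stages? How high is the barrier?

Conventions, stated once so I do not mix them up afterwards: charges are IAO charges and bond orders are Wiberg bond orders in the IAO basis. And for the energies, what follows is electronic energy at B3LYP-D3(BJ)/def2-SVP in the gas phase wherever nothing else is named, with each barrier counted from the complex of the two partners.

Now the walk. The thing to look at near the start is the pair of distances between the ends of the two partners, C7 to C6 and N4 to C5. 2% into the stretch of the path in which the bonds change, the electronic energy at B3LYP-D3(BJ)/def2-SVP in the gas phase stands at 4.6 kcal/mol above the complex of the two partners; C7-C6 is 2.74 Å long (bond order 0.07), N4-C5 is 2.80 Å long (0.04).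

Next thing to look for is the top of the energy profile, again with both contacts side by side. The transition state lies at 33% of the stretch of the path in which the bonds change. 33% into the stretch of the path in which the bonds change, the electronic energy at B3LYP-D3(BJ)/def2-SVP in the gas phase stands at 8.4 kcal/mol above the complex of the two partners; C7-C6 is 2.26 Å long (bond order 0.28), N4-C5 is 2.53 Å long (0.18). On how to classify that position, judged by how far the bond changes have come, the transition state is early.

Then the shape of the whole stretch. Along the path the bonds change in one stage. For each new bond taken by itself I also want a marker of its progress. C7-C6 reaches half of its change at 46% of the stretch of the path in which the bonds change. N4-C5 reaches half of its change at 60% of that stretch.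

Last item is the barrier height. The path's own top corresponds to a barrier in electronic energy above the complex of the two partners at B3LYP-D3(BJ)/def2-SVP in the gas phase that comes to 8.4 kcal/mol. A single-point check on the same geometries yields a barrier in electronic energy above the complex of the two partners at ωB97M-V/def2-TZVP//B3LYP-D3(BJ)/def2-SVP in the gas phase that comes to 9.0 kcal/mol.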